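`C/[CH:7]=[CH:6]/[CH:1]=[CH2:2].O=C1OC(=O)[CH:8]=[CH:5]1`

The two reactions differ in a single group: the substituent on C7 of the diene is methyl in `[CH2:2]=[CH:1]/[CH:6]=[CH:7]/C` and fluoro in `[CH2:2]=[CH:1]/[CH:6]=[CH:7]/F`, and the partner in each is `O=C1[CH:5]=[CH:8]C(=O)O1`. That group does not sit at a distance from the reacting atoms. C7 is itself one of the two diene ends that gain a bond. C7-C8 forms at one end of the diene, C2-C5 forms at the other, and a ring of six carbon atoms closes. C1-C6 rises to a double bond, C2-C1 drops to a single bond, C6-C7 drops to a single bond and C5-C8 drops to a single bond.

What does the exchange on C7 do to the barrier? Do the two new bonds differ between the members at the transition state? What charge does C7 carry there? Where does each reaction end?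

Before any number, the conventions: energies are given in electronic energy at ωB97M-V/def2-TZVP//B3LYP-D3(BJ)/def2-SVP in the gas phase, unless something else is named, and a barrier is counted from the separated molecules. Alongside this, charges are IAO charges and bond orders are Wiberg bond orders in the IAO basis, at B3LYP-D3(BJ)/def2-SVP. In the calculation, from the methyl member to the fluoro member the barrier in electronic energy above the separated molecules at ωB97M-V/def2-TZVP//B3LYP-D3(BJ)/def2-SVP in the gas phase goes up by 2.7 kcal/mol, from 13.1 kcal/mol to 15.8 kcal/mol.

Each member passes through a transition state with its reacting atoms in a ring of six atoms, and the shape is exo in each. On the reaction path, the transition state is early in both members.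

The group sits on C7. The bond to ask about next is C7-C8. How long is it at each saddle point? The optimised structures have C7-C8 measuring 2.35 Å at the transition state of the methyl member and C7-C8 measuring 2.32 Å at the transition state of the fluoro member. And C2-C5 at the other end of the diene, with the charges on the atoms around it? The two members are about the same in the C2-C5 distance, the charge on C2, the charge on C5 and the charge on C8, all at the transition state.

Inside each structure, how do the two forming bonds stand against each other? C2-C5 at the transition state of the methyl member, 2.18 Å, is shorter than C7-C8, 2.35 Å, and C2-C5 at the transition state of the fluoro member, 2.21 Å, is shorter than C7-C8, 2.32 Å.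

The atom that bears the group remains. What charge does C7 carry at the transition state in each member? The charge on C7 at the transition state of the fluoro member, 0.20 e, is more positive than that at the transition state of the methyl member, -0.06 e.

And where does each reaction end, once the ring is closed? By the calculation, the reaction energy in electronic energy between the separate, relaxed molecules of the two sides at ωB97M-V/def2-TZVP//B3LYP-D3(BJ)/def2-SVP in the gas phase for the methyl member, -45.3 kcal/mol, and that for the fluoro member, -46.1 kcal/mol, are about the same.

The pair can also be read at the level of the geometries themselves: the barrier in electronic energy above the separated molecules at B3LYP-D3(BJ)/def2-SVP in the gas phase for the fluoro member, 8.9 kcal/mol, is higher than that for the methyl member, 5.8 kcal/mol.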